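Take the reaction as drawn: `CC(C)(C)O[C@@H:8](C)/[CH:5]=[CH:9]\[CH:1]=[CH2:6]>>CC(C)(C)O/[C:8](C)=[CH:5]/[CH:9]=[CH:1]\[CH3:6]`. C8 is the carbon to look at on the left: it carries a tert-butoxy group through oxygen, a methyl group, the hydrogen H8 and, through C5, the unsaturated chain. As drawn, it is a stereocentre. Next to it, C5 is joined to C9 by a cis double bond, so C8 and C1 stand on the same side of that bond. C9 is joined to C1 by a single bond, and C1 and C6 make up the terminal vinyl group, with C6 as the methylene end. C5, C9 and C1 each bear one hydrogen and no other group.

Now look at the right-hand side. C6 is a methyl group there, with the former H8 as one of its three hydrogens. C8 has lost H8 and stands in a double bond to C5, still holding its methyl group and its tert-butoxy oxygen, so the product is an enol ether and the stereocentre at C8 is gone. The carbon chain C8, C5, C9, C1, C6 stays intact, and the oxygen stays on C8. The job is one hydrogen passing from one end of a five-carbon chain to the other, with the double bonds changing places. H8-C8 breaks and H8-C6 forms. C8-C5 rises to a double bond, C5-C9 drops to a single bond, C9-C1 rises to a double bond, and C1-C6 drops to a single bond. As drawn in the product, C5 and C6 are cis across the new C9-C1 double bond, and the oxygen on C8 is trans to C9.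

How high is the barrier to carrying H8 from C8 to C6?

Energies are electronic, at B3LYP-D3(BJ)/def2-SVP; the barrier is counted from the minimum at the reactant end of the path; each number in a solvent rests on single points at the gas-phase geometries and is set against the gas phase; 0.5 kcal/mol or less counts as about the same. For H8 on its way from C8 to C6, the calculation finds a barrier of 30.1 kcal/mol in the gas phase. For acetonitrile, the conductor-like model raises the barrier by 0.3 kcal/mol; SMD leaves it unchanged to the tenth of a kcal/mol: both count as about the same as in the gas phase. For toluene, the conductor-like model raises the barrier by 0.2 kcal/mol; SMD lowers it by 0.1 kcal/mol: both count as about the same as in the gas phase. Between the two solvents in the conductor-like model the barrier differs by 0.1 kcal/mol, which counts as about the same. Charges are IAO charges. The named atoms are the five chain carbons C8, C5, C9, C1 and C6 and the hydrogen H8: at them H8-C8 breaks, H8-C6 forms, C8-C5 and C9-C1 each rise to a double bond, and C5-C9 and C1-C6 each drop to a single bond. Signs aside, the named atoms bear 0.17 e more charge at the transition state than at the reactant end of the path. Of every 100 steps computed alike whose named atoms bear over 0.10 e more charge, signs aside, at the transition state, acetonitrile in the conductor-like model lowers the barrier in 64, leaves it about the same in 20 and raises it in 16: this step is one of the 20 with about the same barrier; in SMD acetonitrile leaves this step's barrier about the same.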